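I start with the ring as drawn. The methyl member is `C[C@H:5]1[CH:3]=[CH:2][CH2:8][N:1]=[N:9]1`. It has six ring atoms: N1 and N9 joined by a double bond, C5 attached to N9, C8 attached to N1, and C3 and C2 joined by a double bond between C5 and C8. C8 is a plain methylene end. C5 carries one hydrogen and the methyl group. The other member is `Brc1ccc([C@H:5]2[CH:3]=[CH:2][CH2:8][N:1]=[N:9]2)cc1`. It has the same ring and the same labels, with the 4-bromophenyl group on C5 in place of the methyl group.

Now I write the step out: `C[C@H:5]1[CH:3]=[CH:2][CH2:8][N:1]=[N:9]1>>C/[CH:5]=[CH:3]\[CH:2]=[CH2:8].[N:1]#[N:9]`. C5-N9 breaks. C8-N1 breaks. C5-C3 rises to a double bond, C2-C8 rises to a double bond, N1-N9 rises to a triple bond, and C3-C2 drops to a single bond. N1 and N9 leave as dinitrogen. The changed group sits directly on an atom that loses a bond.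

What would that group do? The forecaster reasoned that C5 would flatten as C5-N9 stretched. It judged that a methyl group could help that carbon only weakly. It argued that an aryl ring would line up with the developing C5-C3 double bond. It reasoned that the benzylic character of C5 would spread into the arene. The para bromine should leave that conjugation in place. The forecaster concluded that the 4-bromophenyl member should have the lower barrier, and it guessed a size for the gap.

What follows is electronic energy at ωB97M-V/def2-TZVP on geometries from B3LYP-D3(BJ)/def2-SVP in the gas phase wherever nothing else is named, with each barrier counted from the reactant at its lowest located minimum. The blind forecast that the 4-bromophenyl member would have the lower barrier holds: the barrier in electronic energy above the reactant at its lowest located minimum at ωB97M-V/def2-TZVP//B3LYP-D3(BJ)/def2-SVP in the gas phase for the 4-bromophenyl member, 13.0 kcal/mol, is lower than that for the methyl member, 15.7 kcal/mol. On the size of the gap, the blind forecast of 3.0 kcal/mol for the gap by which the 4-bromophenyl member would lie below the other, both barriers taken in electronic energy above the reactant at its lowest located minimum at ωB97M-V/def2-TZVP//B3LYP-D3(BJ)/def2-SVP in the gas phase, came out 0.3 kcal/mol too large, which counts as a hit. In the calculation, the barrier in electronic energy above the reactant at its lowest located minimum at ωB97M-V/def2-TZVP//B3LYP-D3(BJ)/def2-SVP in the gas phase of the 4-bromophenyl member lies 2.7 kcal/mol below that of the methyl member.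

Now I open each transition state and take the bonds one at a time. Charges are IAO charges and bond orders are Wiberg bond orders in the IAO basis, at B3LYP-D3(BJ)/def2-SVP. The group sits on C5. The next bond to ask about is C5-N9. The two members are about the same in the share of its change in bond order that C5-N9 has made and the charge on N9, all at the transition state.

I move to the other end of the ring, to C8-N1. Within the methyl member I set the two breaking bonds against each other: C8-N1 and C5-N9 are about equally far along at the transition state of the methyl member. Across the pair, the share of its change in bond order that C8-N1 has made at the transition state of the methyl member, 42%, is larger than that at the transition state of the 4-bromophenyl member, 30%.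

Then I turn to the atoms that carry these bonds. At the carbon bearing the group, the charge on C5 at the transition state of the 4-bromophenyl member, -0.10 e, is more negative than that at the transition state of the methyl member, -0.06 e. At the nitrogen on the methylene side, the charge on N1 at the transition state of the methyl member, -0.07 e, is more negative than that at the transition state of the 4-bromophenyl member, -0.04 e.

Where does each member end up, once the ring has opened and dinitrogen has left? The reaction energy in electronic energy between the separate, relaxed molecules of the two sides at ωB97M-V/def2-TZVP//B3LYP-D3(BJ)/def2-SVP in the gas phase for the methyl member, -37.3 kcal/mol, is higher than that for the 4-bromophenyl member, -38.7 kcal/mol.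

I make one more comparison, at the level of the geometries. The barrier in electronic energy above the reactant at its lowest located minimum at B3LYP-D3(BJ)/def2-SVP in the gas phase for the 4-bromophenyl member, 8.5 kcal/mol, is lower than that for the methyl member, 11.9 kcal/mol.

Does the share of its change in bond order that C8-N1 has made go along with the barrier here?

In this pair the lower barrier in electronic energy above the reactant at its lowest located minimum at ωB97M-V/def2-TZVP//B3LYP-D3(BJ)/def2-SVP in the gas phase goes with the smaller share of its change in bond order that C8-N1 has made at the transition state.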